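Made and broken in `C1C[C:6]([CH3:8])=[C:2]([C:9](C2OCCO2)=[O:3])C1>>C1C[C:6](=[CH2:8])/[C:2](=[C:9](/C2OCCO2)[OH:3])C1`: H8-O3 is the bond to make, H8-C8 the bond to break. As drawn, from left to right, this step is a [1,5] sigmatropic shift of hydrogen from a methyl group, cis to the carbonyl group, to the oxygen of an enone or enal, giving a dienol. The reactant is a cyclopentene, a five-membered carbon ring with its one double bond between C6 and C2. C6 bears the methyl carbon C8, and H8 is one of the three hydrogens on C8. C2 bears the carbonyl carbon C9, and O3 is the carbonyl oxygen. C9 also carries a dioxolane ring, five-membered with two oxygens, bound through the ring carbon between those oxygens. C8, C6, C2, C9 and O3 make a chain of five atoms, with H8 on C8 at one end and O3 at the other. In the product, C8-C6 rises to a double bond, C6-C2 drops to a single bond, C2-C9 rises to a double bond and C9-O3 drops to a single bond. C8 ends up as a methylene end with two hydrogens, and O3 bears the former H8 as a hydroxyl group on C9. Electronic energies in the gas phase, barriers from the reactant at its lowest located minimum; both levels on geometries from B3LYP-D3(BJ)/def2-SVP. From B3LYP-D3(BJ)/def2-SVP to B3LYP-D3(BJ)/def2-TZVP this step's barrier goes from 29.5 kcal/mol to 30.6 kcal/mol: by +1.1 kcal/mol. In its class the 225 steps computed alike have a median move of +1.1 kcal/mol; eight of ten of those steps lie between +0.7 kcal/mol and +1.7 kcal/mol: this step lies inside that span. On a next step computed alike the B3LYP-D3(BJ)/def2-SVP barrier and the class's median together estimate the barrier that B3LYP-D3(BJ)/def2-TZVP would give, allowance 0.6 kcal/mol: it held in eight of ten or more of these steps. If nothing is added, this step's barrier at B3LYP-D3(BJ)/def2-SVP is 1.1 kcal/mol off the one at B3LYP-D3(BJ)/def2-TZVP; once the median is added the distance is 0.0 kcal/mol (the sum: 30.6 kcal/mol): within the allowance. This step belongs to the 225 steps counted.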